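The bonds to be made and broken are read from the atom labels of the reaction as drawn: `COC[C@H]1C[C@@:5]2(C(=O)OC)[CH:4]=[CH:9][C@@H:3]1[O:7][C:6]2=O>>COC[C@H]1C[C:5](C(=O)OC)=[CH:4][CH:9]=[CH:3]1.O=[C:6]=[O:7]`. As drawn, from left to right, this step is a retro-Diels-Alder loss of carbon dioxide from the bicyclic adduct of a 2-pyrone and an alkene. C5-C6 and C3-O7 break, and these two bonds are the links that tie the lactone bridge to the carbocycle. In the reactant, C5 and C3 are the bridgeheads of a bicycle with three bridges of two atoms each: C4 and C9, joined by a double bond; O7 and C6, the lactone; and a methylene carbon joined to a methine carbon. C5 is quaternary: it bears the methyl ester group and is bonded to C4, to C6 and to the methylene carbon. C3 bears one hydrogen and is bonded to C9, to O7 and to the methine carbon, which carries the methoxymethyl group. C6 is the lactone carbonyl carbon, with a double bond to its own oxygen, a single bond to O7 and a single bond to C5. This bridge departs as carbon dioxide, in which O7-C6 rises to a double bond. In the carbocycle, C5-C4 and C9-C3 each rise to a double bond, and C4-C9 drops to a single bond. The new ring is a cyclohexadiene, in which C5 bears the ester group on a double bond and C3 bears only its hydrogen beside its ring neighbours. Geometries from B3LYP-D3(BJ)/def2-SVP; on them electronic energies in the gas phase, barriers from the reactant at its lowest located minimum. 31.4 kcal/mol at B3LYP/def2-SVP, 30.5 kcal/mol at B3LYP-D3(BJ)/def2-SVP: this step's barrier moves by -0.9 kcal/mol between the two. The class's own record, 244 steps computed alike: a median move of -0.3 kcal/mol, eight of ten from -0.7 kcal/mol to +0.2 kcal/mol: this step lies under the lower end of that span. A small median move, -0.3 kcal/mol: the allowance is what to mind; what carries over to a next step computed alike is the barrier at B3LYP/def2-SVP plus the class's median, with an allowance of 0.5 kcal/mol, as an estimate of the barrier at B3LYP-D3(BJ)/def2-SVP: it held in eight of ten or more of these steps. If nothing is added, this step's barrier at B3LYP/def2-SVP is 0.9 kcal/mol off the one at B3LYP-D3(BJ)/def2-SVP; adding the median gives 31.1 kcal/mol and leaves 0.6 kcal/mol: outside the allowance. This step is itself among the 244 steps counted. This step's barrier is better taken from ωB97M-V/def2-TZVP, which on the same geometries gives 37.9 kcal/mol.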